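`N#C[C:4]1=[CH:7][CH:6]=[CH:5]C1.C[CH:2]=[O:8]>>C[C@H:2]1[C@@:4]2(C#N)C[C@H:5]([CH:6]=[CH:7]2)[O:8]1`

`N#C[C:4]1=[CH:7][CH:6]=[CH:5]C1.FC(F)(F)[CH:2]=[O:8]>>N#C[C@:4]12C[C@H:5]([CH:6]=[CH:7]1)[O:8][C@H:2]2C(F)(F)F`

One class holds both reactions shown: taken from left to right as drawn, either one is a hetero-Diels-Alder reaction of a diene with a heterodienophile.

The methyl member and the trifluoromethyl member share one molecule on the left-hand side, a five-membered carbon ring with a cyano group and a methylene carbon. In that ring the cyano group stands on C4, the double bonds are C4-C7 and C6-C5, and the methylene carbon links C4 to C5. The other molecule on the left-hand side is an aldehyde with its double bond between C2 and O8. The right-hand side of each reaction is one bicyclic molecule, a six-membered ring with one oxygen atom, spanned by the methylene carbon. Two bonds are new there, C4-C2 and C5-O8. C4-C7, C6-C5 and C2-O8 each drop to a single bond, and C7-C6 rises to a double bond. The one group changed from one member to the other is the group on C2, methyl in the methyl member and trifluoromethyl in the trifluoromethyl member. On the left-hand side it sits directly on C2, an atom of the C2-O8 double bond. On the right-hand side it sits on the same atom, which is then bonded to C4 and O8 in the ring.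

A difference of 1.0 kcal/mol or less is too close to call; above that, the lower reaction energy is the more negative or less positive one; the level B3LYP-D3(BJ)/def2-SVP and the gas phase are common to the four reaction energies; the structures of reactants and products were optimised once, at B3LYP-D3(BJ)/def2-SVP, and their harmonic frequencies come from that level too; right-hand side less left-hand side, taken between the separate, relaxed molecules of the two sides: that is either member's reaction energy; in the free energies the temperature is 298.15 K and each molecule is an ideal gas at 1 atm; two molecules end as one in both reactions: translation and rotation are given up for vibration, a loss of entropy that the free energy counts and the electronic energy does not.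

The methyl member has a reaction energy of -3.9 kcal/mol in electronic energy, the trifluoromethyl member one of -11.1 kcal/mol: the trifluoromethyl member is lower in reaction energy by 7.2 kcal/mol.

For the reaction energy in free energy the calculation returns 14.9 kcal/mol for the methyl member and 8.0 kcal/mol for the trifluoromethyl member: the trifluoromethyl member is lower in reaction energy by 6.9 kcal/mol.

Run the trifluoromethyl member's reaction forwards and the methyl member's backwards, on paper: the energy of that exchange is the trifluoromethyl member's reaction energy less the methyl member's.

Between electronic energy and free energy the shifts in reaction energy are +18.8 kcal/mol for the methyl member, +19.1 kcal/mol for the trifluoromethyl member; with its sign, the difference is -7.2 kcal/mol before and -6.9 kcal/mol after the change, 0.3 kcal/mol apart.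

For 479 pairs from 470 reactions of the class, 0.3 kcal/mol is the median size of a difference's change, 18.9 kcal/mol that of a reaction energy's shift; in eight pairs out of ten the change is 0.7 kcal/mol or less; a lower member is named in electronic energy in 337 pairs; in free energy that member stays lower in 317, gives way in none, and the call is too close in 20; that count includes this pair.

For one more pair from the class, the difference in electronic energy is kept as the estimate in free energy, with 0.7 kcal/mol either way covering eight cases out of ten; the ranking is kept in 317 of 337 ranked pairs; single reaction energies are shifted at least twice as much, 18.9 kcal/mol against 0.3 kcal/mol in the median; the counts compare one setting with the other and give no verdict on the harmonic treatment.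

For this pair the rule is off by 0.3 kcal/mol, a miss within the 0.7 kcal/mol that covers eight pairs in ten; and the trifluoromethyl member keeps the lower reaction energy from electronic energy to free energy.

How often such an estimate holds was counted on some computed cases of the class; for further cases it may hold less often.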